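`C[C:5]1=[CH:4]C[CH:2]=[CH:8]1.C[CH:9]=[O:3]`

Two bonds have to be made here: C2-C9 forms, and C4-O3 forms. No bond is broken outright. The starting materials are the ring diene `C[C:5]1=[CH:4]C[CH:2]=[CH:8]1` and the aldehyde `C[CH:9]=[O:3]`. In the diene, C2 and C4 are the outer ends of the four-carbon chain C2, C8, C5, C4, and a methylene group links these two ends into a five-membered ring. C5 carries a methyl group. In the aldehyde, C9 carries a methyl group and is doubly bonded to O3.

The remaining changes can be read from the drawings. C2-C8 drops to a single bond. C5-C4 drops to a single bond. C8-C5 rises to a double bond. C9-O3 drops to a single bond. What comes out is the bicyclic ether `C[C:5]1=[CH:8][C@@H:2]2C[C@H:4]1[O:3][C@@H:9]2C`, in which O3 and C9 bridge C4 and C2, while the methylene group is the other bridge.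

At the saddle point the reacting atoms form a ring of six atoms, and the approach is endo. The structures of the saddle point and of the minima on both sides were optimised at B3LYP-D3(BJ)/def2-SVP in the gas phase. The three other levels are single points on those same structures.

As somebody who plans reactions, I want a barrier from all this, and a barrier always belongs to some level. How much does the number for this one saddle point depend on the level that is named with it? And what does each change of level do to it?

The convention comes in here: barriers are counted from the separated molecules; unless something else is named they are given in electronic energy, in the gas phase, at B3LYP-D3(BJ)/def2-SVP.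

I take the shifts one level after another, beginning with the change of basis set alone. With the structures kept, going from B3LYP-D3(BJ)/def2-SVP to B3LYP-D3(BJ)/def2-TZVP//B3LYP-D3(BJ)/def2-SVP, in electronic energy in the gas phase, raises the barrier, counted from the separated molecules, by 3.7 kcal/mol. Next comes another level with a basis set of its own: going from B3LYP-D3(BJ)/def2-SVP to M06-2X/6-31G(d)//B3LYP-D3(BJ)/def2-SVP, in electronic energy in the gas phase, moves the barrier, counted from the separated molecules, by 0.6 kcal/mol, which counts as about the same. For the last of the three, going from B3LYP-D3(BJ)/def2-SVP to PBE0-D3(BJ)/def2-TZVP//B3LYP-D3(BJ)/def2-SVP, in electronic energy in the gas phase, moves the barrier, counted from the separated molecules, by 0.2 kcal/mol, which counts as about the same.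

Now the barriers themselves, in the same order. At the geometry's own level the calculation gives an 18.1 kcal/mol barrier in electronic energy above the separated molecules at B3LYP-D3(BJ)/def2-SVP in the gas phase. The first single point yields a 21.8 kcal/mol barrier in electronic energy above the separated molecules at B3LYP-D3(BJ)/def2-TZVP//B3LYP-D3(BJ)/def2-SVP in the gas phase. The second comes out as an 18.7 kcal/mol barrier in electronic energy above the separated molecules at M06-2X/6-31G(d)//B3LYP-D3(BJ)/def2-SVP in the gas phase. The third is a 17.9 kcal/mol barrier in electronic energy above the separated molecules at PBE0-D3(BJ)/def2-TZVP//B3LYP-D3(BJ)/def2-SVP in the gas phase.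

What is left is how the bicyclic ether stands against the two starting molecules. The optimisation level has a -9.8 kcal/mol reaction energy in electronic energy between the separate, relaxed molecules of the two sides at B3LYP-D3(BJ)/def2-SVP in the gas phase. Following the same order, the computed values are a -3.4 kcal/mol reaction energy in electronic energy between the separate, relaxed molecules of the two sides at B3LYP-D3(BJ)/def2-TZVP//B3LYP-D3(BJ)/def2-SVP in the gas phase, then a -16.8 kcal/mol reaction energy in electronic energy between the separate, relaxed molecules of the two sides at M06-2X/6-31G(d)//B3LYP-D3(BJ)/def2-SVP in the gas phase. The last entry is a -13.6 kcal/mol reaction energy in electronic energy between the separate, relaxed molecules of the two sides at PBE0-D3(BJ)/def2-TZVP//B3LYP-D3(BJ)/def2-SVP in the gas phase.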